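Reactant end of the path, every bond still as drawn on the left: `CC[C:7]#[N+:4][CH2-:3].FC(F)(F)[C:2]#[CH:1]>>CC[C:7]1=[N:4][CH2:3][CH:1]=[C:2]1C(F)(F)F`. The step drawn here, read from left to right, is a 1,3-dipolar cycloaddition of a nitrile ylide to an alkyne.

Left side, one molecule at a time. The nitrile ylide `[CH2-:3][N+:4]#[C:7]CC` has a reacting core of three atoms, running C7, N4, C3. C7 carries an ethyl group and no hydrogen, and it is triple-bonded to N4. N4 carries the formal plus charge and has those two neighbours, C7 and C3. C3 is a methylene end with two hydrogens and the formal minus charge. The alkyne `[CH:1]#[C:2]C(F)(F)F` brings two reacting atoms, C1 and C2, joined by a triple bond. C1 is the terminal carbon and bears one hydrogen. C2 bears the trifluoromethyl group, whose carbon holds three fluorines and is bonded directly to C2. Both partners are neutral overall.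

Now the ends have to meet. Two bonds form, both carbon to carbon. C7-C2 forms between the ethyl-bearing carbon and the trifluoromethyl-bearing carbon. C3-C1 forms between the methylene end and the alkyne carbon with the hydrogen. Read off the labels, the two carbons that carry groups meet each other, and the two carbons that carry hydrogen meet each other. C7-N4 drops to a double bond, and C2-C1 drops to a double bond. C3-N4 is a single line at both ends of the drawing. The formal charges on N4 and C3 are gone on the right, where every atom is neutral as drawn. No hydrogen moves: C3 keeps its two, C1 keeps its one.

The product `CC[C:7]1=[N:4][CH2:3][CH:1]=[C:2]1C(F)(F)F` is a five-membered ring, running C7, N4, C3, C1, C2 and back to C7. It holds two double bonds, C7-N4 and C2-C1. C3 stands between N4 and C1 with its two hydrogens. The ethyl group stays on C7 and the trifluoromethyl group stays on C2, and these two carbons are now ring neighbours.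

At the saddle point the reacting atoms form a ring of five atoms. How far have C7-C2 and C3-C1 come there?

A bond's progress is the share made of its change in Wiberg bond order from end to end of the path; the energies, electronic, in the gas phase, at B3LYP-D3(BJ)/def2-SVP, count from the complex of the two partners. 1.6 kcal/mol is the barrier, -97.0 kcal/mol the reaction energy. The saddle point has C7-C2 at 2.45 Å (bond order 0.16) and C3-C1 at 2.69 Å (bond order 0.16). There the two forming bonds have come 13% of their way on the mean; in its class, 46 steps computed alike, the median is 16% and eight of ten lie between 14% and 20%: this step lies at the lower edge of that span. Halved at the median of their reaction energies, -91.5 kcal/mol, these steps show a median of 16% at the saddle points of the more downhill half and of 17% in the other half: in this class the two halves do not part clearly; this step is of the more downhill half. Three classes computed alike, in the order of their median reaction energies, each with that median and with the median of how far the bonds have come at its saddle points: this step's class, 46 steps: -91.5 kcal/mol, 16%; a [3,3]-sigmatropic rearrangement of an allylic imidate to an amide (the Overman type), 90 steps: -19.1 kcal/mol, 45%; a Chugaev elimination, 42 steps: +2.6 kcal/mol, 45%.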